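`CC(C)[N:9]=[N+:7]=[N-:4].C1COC([C:3]#[CH:5])O1`

How much does the barrier of an azide and alkyne ring closure shift when the group on N9 is exchanged, with every other atom left as it was? The isopropyl member is drawn as `CC(C)[N:9]=[N+:7]=[N-:4].C1COC([C:3]#[CH:5])O1>>CC(C)[n:9]1[n:7][n:4][c:3](C2OCCO2)[cH:5]1`. The azide `CC(C)[N:9]=[N+:7]=[N-:4]` is replaced in the methylsulfonyl member by `CS(=O)(=O)[N:9]=[N+:7]=[N-:4]`, and the partner in both is `[CH:5]#[C:3]C1OCCO1`. In the isopropyl azide N9 is bonded to a carbon that carries two methyl groups; in the methylsulfonyl azide N9 is bonded to a sulfur that carries two oxygen atoms and a methyl group. Two bonds form. N9-C5 joins the substituted end of the azide to the alkyne carbon that bears hydrogen, and N4-C3 joins the other end of the azide to the alkyne carbon that bears the oxygen-containing ring. The change therefore sits directly on an atom that gains a bond. What becomes of the barrier, and what differs at the transition state?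

Here the level is ωB97M-V/def2-TZVP//B3LYP-D3(BJ)/def2-SVP in the gas phase, energies are told in electronic energy and a barrier is measured from the complex of the two partners, save where something else is named. For this pair, from the methylsulfonyl member to the isopropyl member the barrier in electronic energy above the complex of the two partners at ωB97M-V/def2-TZVP//B3LYP-D3(BJ)/def2-SVP in the gas phase goes down by 3.4 kcal/mol, from 26.1 kcal/mol to 22.7 kcal/mol.

The bond orders are of Wiberg's kind, in the IAO basis and the charges are IAO charges, at B3LYP-D3(BJ)/def2-SVP. The new bond at N9 is the one to ask about, and then its partner N4-C3: how does each stand in the two members? In the isopropyl case, N9-C5 and N4-C3 are about equally far along at the transition state of the isopropyl member. For the other azide, at the transition state of the methylsulfonyl member, N4-C3 and N9-C5 are about equally far along. On the position along the path, the transition state is early in both members. Across the pair, the two members are about the same in the mean share of their change in bond order that the two forming bonds have made, the charge on C3 and the synchronicity, all at the transition state. With the new ring closed, the reaction energy in electronic energy between the minima at the two ends of the path at ωB97M-V/def2-TZVP//B3LYP-D3(BJ)/def2-SVP in the gas phase for the methylsulfonyl member, -61.3 kcal/mol, is higher than that for the isopropyl member, -73.3 kcal/mol.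

The charges on the reacting atoms remain. At the atom that carries the exchanged group, the charge on N9 at the transition state of the methylsulfonyl member, -0.46 e, is more negative than that at the transition state of the isopropyl member, -0.20 e. At its bonding partner, the charge on C5 at the transition state of the isopropyl member, -0.19 e, is more negative than that at the transition state of the methylsulfonyl member, -0.16 e. At the other end of the azide, the charge on N4 at the transition state of the isopropyl member, -0.16 e, is more negative than that at the transition state of the methylsulfonyl member, -0.10 e. Does the charge on N4 go along with the barrier in this pair?

In this pair the lower barrier in electronic energy above the complex of the two partners at ωB97M-V/def2-TZVP//B3LYP-D3(BJ)/def2-SVP in the gas phase goes with the more negative charge on N4 at the transition state.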